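Student: If I quote a barrier for the fragmentation of `[CH3:5][NH:6][C@H:4]([C:2]#[N:3])CO`, how much does the number depend on the level I name with it?

Tutor: Let us begin with the bonds. N3-H5 forms, C5-H5 breaks, and N6-C4 breaks. Written with labels, the step is `OC[C@@H:4]([C:2]#[N:3])[NH:6][CH3:5]>>[NH:6]=[CH2:5].OC[CH:4]=[C:2]=[NH:3]`. Read it off the drawing: H5 starts on the methyl carbon C5, which hangs on the amine nitrogen N6, and N6 is bonded to C4, the carbon that also carries the cyano group and the hydroxymethyl group. The hydrogen travels to the cyano nitrogen N3. Once C5 has given up H5 and N6 has let go of C4, C5-N6 rises to a double bond, and the small imine `[CH2:5]=[NH:6]` leaves. In the other fragment C4-C2 rises to a double bond, while C2-N3 drops to a double bond, which gives `[NH:3]=[C:2]=[CH:4]CO`. Count the atoms involved: H5, C5, N6, C4, C2, N3. At the saddle point these reacting atoms form a ring of six.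

The saddle point and the minima on both sides of it were optimised at B3LYP-D3(BJ)/def2-SVP; each other level is a single point on those geometries. What is open, then? How high is the climb at the geometry's own level? What does the same method give once its dispersion term is left out? And what does a different method with a different basis set give?

A convention comes before any number: energies are given in electronic energy at B3LYP-D3(BJ)/def2-SVP in the gas phase, unless something else is named, and a barrier is counted from the minimum at the reactant end of the path.

For the climb from `CN[C@H](C#N)CO` to the six-membered saddle point, the calculation finds that the barrier in electronic energy above the minimum at the reactant end of the path in the gas phase, always with the saddle point and the minima on both sides as optimised at B3LYP-D3(BJ)/def2-SVP, comes to 63.2 kcal/mol at B3LYP-D3(BJ)/def2-SVP, 64.5 kcal/mol at B3LYP/def2-SVP and 71.6 kcal/mol at ωB97M-V/def2-TZVP.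

Next the reaction energies. At the geometry's own level the calculation gives a 33.7 kcal/mol reaction energy in electronic energy between the minima at the two ends of the path at B3LYP-D3(BJ)/def2-SVP in the gas phase. Leaving out the dispersion term gives a 32.3 kcal/mol reaction energy in electronic energy between the minima at the two ends of the path at B3LYP/def2-SVP//B3LYP-D3(BJ)/def2-SVP in the gas phase. The third level gives a 35.9 kcal/mol reaction energy in electronic energy between the minima at the two ends of the path at ωB97M-V/def2-TZVP//B3LYP-D3(BJ)/def2-SVP in the gas phase.

Now the shifts of the barrier, in the same order. For the dispersion term, at B3LYP-D3(BJ)/def2-SVP, in electronic energy, the D3(BJ) dispersion term lowers the barrier, counted from the minimum at the reactant end of the path, by 1.3 kcal/mol. For the third level, set against B3LYP-D3(BJ)/def2-SVP, ωB97M-V/def2-TZVP//B3LYP-D3(BJ)/def2-SVP raises the barrier, counted from the minimum at the reactant end of the path, by 8.4 kcal/mol, both in electronic energy in the gas phase.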